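`COC(=O)[C@@:9]12[C@@](C)([N+](=O)[O-])C[C@@H:7]([CH:5]=[CH:6]1)[O:4][C:1]2=O`

The bonds that have to be broken, C9-C1 and C7-O4, stand between labelled atoms of the reaction `COC(=O)[C@@:9]12[C@@](C)([N+](=O)[O-])C[C@@H:7]([CH:5]=[CH:6]1)[O:4][C:1]2=O>>COC(=O)[C:9]1=[CH:6][CH:5]=[CH:7]C[C@]1(C)[N+](=O)[O-].O=[C:1]=[O:4]`. The step drawn here, read from left to right, is a retro-Diels-Alder loss of carbon dioxide from the bicyclic adduct of a 2-pyrone and an alkene. The reactant is a bicycle with C9 and C7 as its two bridgehead atoms, and three bridges of two atoms each connect them. One bridge is the double bond C6-C5, with C6 bonded to C9 and C5 bonded to C7. The second is a lactone unit, in which the carbonyl carbon C1 is bonded to C9 and the ring oxygen O4 is bonded to C7. The third is saturated: a methylene group on C7 is bonded to a carbon that also carries a methyl group and a nitro group, and that carbon is bonded to C9. Any two of the bridges make up a six-membered ring. C9 bears a methyl ester group, and C7 bears one hydrogen. On the product side, C9-C1 breaks and C7-O4 breaks. C1 leaves with O4 and its carbonyl oxygen as carbon dioxide, and O4-C1 rises to a double bond. The other product is a six-membered carbocycle, a diene. In it, C9-C6 rises to a double bond, C5-C7 rises to a double bond, and C6-C5 drops to a single bond. No pair of atoms is joined on the product side that is unjoined in the reactant. The stereo marks on C9 and C7 in the reactant have no counterpart in the diene, where both atoms belong to double bonds. Both levels are run on one set of geometries, from B3LYP-D3(BJ)/def2-SVP; all energies are electronic energies in the gas phase; by reaction energy is meant the difference between the separate, relaxed molecules of the two sides. For this step the calculation gives a reaction energy of -9.9 kcal/mol at B3LYP-D3(BJ)/def2-SVP and of -17.6 kcal/mol at B3LYP-D3(BJ)/def2-TZVP: a shift of -7.7 kcal/mol. Among the 384 steps counted for this class, the same change of level shifts the reaction energy by -6.7 kcal/mol in the median, by -7.5 kcal/mol to -6.2 kcal/mol in eight of ten; this step, one of those counted, lies under that span. For a further step in this class, the class's rule gives its reaction energy at B3LYP-D3(BJ)/def2-TZVP as the one at B3LYP-D3(BJ)/def2-SVP less 6.7 kcal/mol, with a margin of 0.8 kcal/mol (how far the span above reaches from its median); what the margin covers is the shift's spread among the counted steps, not the error of either level. For this step the rule yields -9.9 kcal/mol less 6.7 kcal/mol, that is -16.6 kcal/mol, where B3LYP-D3(BJ)/def2-TZVP gives -17.6 kcal/mol, 1.0 kcal/mol away, outside the margin. For steps of this kind the more reliable ωB97M-V/def2-TZVP puts the reaction energy about 8 kcal/mol higher than B3LYP-D3(BJ)/def2-TZVP does, which would make it about -10 kcal/mol for this step.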